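`Br[C:8]#[N+:9][O-:3].O=C1C=C(Br)C(=O)[CH:1]=[CH:5]1`

Two bonds have to be made in this step, C8-C1 and O3-C5; no bond is broken outright. The three-atom unit O3, N9, C8 belongs to `Br[C:8]#[N+:9][O-:3]`, in which C8 carries a bromine and is drawn with a triple bond to N9, while O3 bears the formal negative charge and N9 the positive one. The partner is the bromo-substituted quinone `O=C1C=C(Br)C(=O)[CH:1]=[CH:5]1`. Of its two ring double bonds, the reacting one is the unsubstituted C1-C5; the bromine stands on the other. In the product `O=C1C=C(Br)C(=O)[C@@H:1]2[C:8](Br)=[N:9][O:3][C@H:5]12` the triple bond C8-N9 drops to a double bond and C1-C5 drops to a single bond. C8 is then joined to C1 and O3 to C5, so a new five-membered ring is fused to the six-membered carbocycle, and the formal charges are gone. At the saddle point the reacting atoms form a ring of five atoms.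

The saddle point and the minima on both sides were optimised at B3LYP-D3(BJ)/def2-SVP in the gas phase. Every other level discussed below is a single point on those structures. What is shown, then, is how one stationary-point set is valued by several levels, and nothing about how the structures themselves respond to reoptimisation. The questions are these. By how much does the barrier differ when the basis set alone is exchanged? What does each of the other levels do to it? And how high is the barrier in each case?

As to convention, barriers are counted from the separated molecules; unless something else is named they are given in electronic energy, in the gas phase, at B3LYP-D3(BJ)/def2-SVP.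

The shifts come before the absolute values, beginning with the change of basis set. Here, set against B3LYP-D3(BJ)/def2-SVP, B3LYP-D3(BJ)/def2-TZVP//B3LYP-D3(BJ)/def2-SVP raises the barrier, counted from the separated molecules, by 2.4 kcal/mol, both in electronic energy in the gas phase. Turning to another level with the original basis set, set against B3LYP-D3(BJ)/def2-SVP, PBE0-D3(BJ)/def2-SVP//B3LYP-D3(BJ)/def2-SVP moves the barrier, counted from the separated molecules, by 0.4 kcal/mol, which counts as about the same, both in electronic energy in the gas phase. For the third level, set against B3LYP-D3(BJ)/def2-SVP, M06-2X/6-31G(d)//B3LYP-D3(BJ)/def2-SVP raises the barrier, counted from the separated molecules, by 4.2 kcal/mol, both in electronic energy in the gas phase. For the fourth, set against B3LYP-D3(BJ)/def2-SVP, ωB97M-V/def2-TZVP//B3LYP-D3(BJ)/def2-SVP raises the barrier, counted from the separated molecules, by 4.9 kcal/mol, both in electronic energy in the gas phase.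

The barriers themselves are taken in the same order. The optimisation level itself yields a barrier in electronic energy above the separated molecules at B3LYP-D3(BJ)/def2-SVP in the gas phase that comes to 2.1 kcal/mol. With the other basis set the calculation finds a barrier in electronic energy above the separated molecules at B3LYP-D3(BJ)/def2-TZVP//B3LYP-D3(BJ)/def2-SVP in the gas phase that comes to 4.5 kcal/mol. Next stands a barrier in electronic energy above the separated molecules at PBE0-D3(BJ)/def2-SVP//B3LYP-D3(BJ)/def2-SVP in the gas phase that comes to 2.5 kcal/mol. The third single point has a barrier in electronic energy above the separated molecules at M06-2X/6-31G(d)//B3LYP-D3(BJ)/def2-SVP in the gas phase that comes to 6.3 kcal/mol. The series closes with a barrier in electronic energy above the separated molecules at ωB97M-V/def2-TZVP//B3LYP-D3(BJ)/def2-SVP in the gas phase that comes to 7.0 kcal/mol.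

How is the product valued against the separated reactants? At the level of the geometries the computed result is a reaction energy in electronic energy between the separate, relaxed molecules of the two sides at B3LYP-D3(BJ)/def2-SVP in the gas phase that comes to -39.3 kcal/mol. The change of basis set leads to a reaction energy in electronic energy between the separate, relaxed molecules of the two sides at B3LYP-D3(BJ)/def2-TZVP//B3LYP-D3(BJ)/def2-SVP in the gas phase that comes to -36.1 kcal/mol. Then comes a reaction energy in electronic energy between the separate, relaxed molecules of the two sides at PBE0-D3(BJ)/def2-SVP//B3LYP-D3(BJ)/def2-SVP in the gas phase that comes to -45.6 kcal/mol. The following single point returns a reaction energy in electronic energy between the separate, relaxed molecules of the two sides at M06-2X/6-31G(d)//B3LYP-D3(BJ)/def2-SVP in the gas phase that comes to -49.9 kcal/mol. The remaining entry is a reaction energy in electronic energy between the separate, relaxed molecules of the two sides at ωB97M-V/def2-TZVP//B3LYP-D3(BJ)/def2-SVP in the gas phase that comes to -47.1 kcal/mol.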